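Which bonds have to be made and broken in `c1ccc([N+:6](=[NH:9])[NH-:2])cc1.[CH2:4]=[CH2:3]>>c1ccc([N:6]2[NH:9][CH2:4][CH2:3][NH:2]2)cc1`?

As drawn, from left to right, this step is a 1,3-dipolar cycloaddition of an azimine to an alkene.

Two bonds have to be made, N9-C4 and N2-C3, and no atom loses a partner outright. Start with the azimine `[NH:9]=[N+:6]([NH-:2])c1ccccc1`. Its chain of three nitrogens has N6 in the middle, formally positive and carrying a phenyl ring. N9 stands at one end, joined to N6 by a double bond and carrying one hydrogen. N2 stands at the other end, joined to N6 by a single bond, carrying one hydrogen and the formal negative charge. The alkene `[CH2:4]=[CH2:3]` is the bare two-carbon one: C4 and C3 are methylene ends joined by a double bond, with no substituent on either. N9 takes C4 and N2 takes C3. N9-N6 drops to a single bond, and C4-C3 drops to a single bond. The product `c1ccc([N:6]2[NH:9][CH2:4][CH2:3][NH:2]2)cc1` is a saturated ring of five atoms, running N6, N9, C4, C3, N2 and back to N6, and it carries no formal charge.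

Barriers are told in electronic energy, at B3LYP-D3(BJ)/def2-SVP; nothing was optimised in a solvent model: the gas-phase geometries are kept, and the energy in such a model is computed on them as they are; as its zero a barrier has the separated molecules. The barrier of this step is 9.6 kcal/mol in the gas phase, 11.1 kcal/mol in a conductor-like polarizable continuum model of acetonitrile; that makes a shift of +1.5 kcal/mol. In the class as counted, 203 steps, the shift of the barrier has +4.1 kcal/mol as its median and +1.7 kcal/mol to +6.3 kcal/mol as the span of eight in ten; this step belongs to those counted and lies below that span. When a further step of the class is taken up, the class's rule gives that step's barrier in the conductor-like model of acetonitrile as the one in the gas phase plus 4.1 kcal/mol; the margin on that is 2.4 kcal/mol (so far does the span reach from its median); such a margin leaves the continuum model's own error aside; at 2.4 kcal/mol the margin is over half of the median's 4.1 kcal/mol: the rule says which way the barrier shifts rather than how far. For the step at hand, 9.6 kcal/mol plus 4.1 kcal/mol gives 13.7 kcal/mol; the barrier computed in the conductor-like model of acetonitrile is 11.1 kcal/mol, a distance of 2.6 kcal/mol, outside the margin; had nothing been added, only 1.5 kcal/mol would lie between the two: this step is served better without the rule.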